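`C[c:5]1[n:9][n:8](-c2ccccc2)[c:4](=O)[o:2]1`

I start with what is drawn. A methyl group sits on C5. A phenyl group sits on N8. C4 carries a carbonyl oxygen. O2 links C4 to C5, and N9 links C5 to N8. The ring has five atoms. Here is the step I must follow: `C[c:5]1[n:9][n:8](-c2ccccc2)[c:4](=O)[o:2]1>>C[C:5]#[N+:9][N-:8]c1ccccc1.O=[C:4]=[O:2]`.

The step drawn here, read from left to right, is a loss of carbon dioxide from a 1,3,4-oxadiazol-2(3H)-one to a nitrile imine.

Two bonds break: C5-O2 and N8-C4. C4 and O2 leave with the carbonyl oxygen as carbon dioxide. C5, N9 and N8 stay behind with the methyl and phenyl groups.

What should I look for? The forecaster reasoned that the ring would open through a single transition state. It assumed that no charged intermediate would be needed. The forecaster judged that N8-C4 would be the stronger bond, with the lone pair of N8 conjugated into the carbonyl. It reasoned that the lone pair of N9 should push toward C5 and assist the break of C5-O2. The forecaster concluded that C5-O2 should change before N8-C4. It argued that the step should be uphill, with a high-energy dipole formed and carbon dioxide offsetting that only in part. The forecaster concluded that the transition state should be late, with both bonds long. The forecaster guessed the barrier from the forcing heat that such a loss should need.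

That is all the drawing can give me. Now I walk the path from the reactant end, and I fix my scales. The level is B3LYP-D3(BJ)/def2-SVP in the gas phase and the energies are given in electronic energy, unless something else is named; a barrier is counted from the minimum at the reactant end of the path. The bond orders are of Wiberg's kind, in the IAO basis and the charges are IAO charges.

I look at C5-O2 and N8-C4 near the start. At 2% of the stretch of the path in which the bonds change the electronic energy at B3LYP-D3(BJ)/def2-SVP in the gas phase is 8.7 kcal/mol above the minimum at the reactant end of the path, with C5-O2 at 1.48 Å (bond order 0.97), N8-C4 at 1.41 Å (1.08).

Where does the transition state lie? The transition state comes at 55% of the stretch of the path in which the bonds change. The blind forecast that the transition state would be late holds: the two breaking bonds have made 70% of their change in bond order at the transition state, on average: by that measure (under 40% early, over 60% late) it is late; where it lies on the way, in per cent of the stretch, is another measure.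

In what sequence do C5-O2 and N8-C4 change? The blind forecast that C5-O2 would change before N8-C4 along the path has the numbers leaning for it: they put C5-O2 ahead, though not by enough on every measure for a firm call. I note that and move on. The forecast that the path would run in one stage holds: along the path the bonds change in one stage.

How high is the climb? The calculation gives a barrier of 59.9 kcal/mol in electronic energy above the minimum at the reactant end of the path at ωB97M-V/def2-TZVP//B3LYP-D3(BJ)/def2-SVP in the gas phase. Beside it stands a barrier of 54.3 kcal/mol in electronic energy above the minimum at the reactant end of the path at B3LYP-D3(BJ)/def2-SVP in the gas phase. The blind forecast of 38.0 kcal/mol for the barrier in electronic energy above the minimum at the reactant end of the path at B3LYP-D3(BJ)/def2-SVP in the gas phase came out 16.3 kcal/mol too low.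

One more look at C5-O2 and N8-C4 on the far side of the saddle point. At 74% of the stretch of the path in which the bonds change the electronic energy at B3LYP-D3(BJ)/def2-SVP in the gas phase is 51.3 kcal/mol above the minimum at the reactant end of the path, with C5-O2 at 2.53 Å (bond order 0.04), N8-C4 at 1.98 Å (0.30).

The point at 74% of that stretch is not the path's end: its energy stands 13.0 kcal/mol above the minimum at the product end of the path. The whole step carries a reaction energy in electronic energy between the minima at the two ends of the path at B3LYP-D3(BJ)/def2-SVP in the gas phase that comes to 38.3 kcal/mol.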